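We begin with the rings: a cycloheptane and an oxazole bearing a methyl group, joined through an amide. `[CH:5]1([C:2]([N:1]([CH2:7]CCC)[c:3]2nc(C)co2)=[O:4])[CH2:6]CCCCC1` C5 of the cycloheptane bonds to the carbonyl carbon C2, and C6 is its ring neighbour. C3 of the oxazole, the ring carbon between oxygen and nitrogen, bonds to N1, and N1 also carries a butyl chain through C7. What happens here is a rotation around the bond from carbon to nitrogen of an N-aryl amide. At the carbon end of C2-N1 we have O4 and C5; at the nitrogen end we have C7 and C3, a chain and a ring on the same atom. Behind the coordinates and energies stands OrbMol v2 (a neural network potential). Let us put our questions on the board. Which way do C7 and C3 pass O4? How far does C2-N1 stretch on the way up? Does N1 stay in one plane with its neighbours? Do the cycloheptane and the oxazole sit still while the amide turns? How high is the climb, and where does the step end?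

We follow the atoms first. Before the turn C7 stands on the side of O4, and after the turn C3 does. The torsion angle O4-C2-N1-C7 runs from about 0° through 74° at the saddle point to about 170°. At the transition state the torsion angle O4-C2-N1-C3 comes to -70°; it is about -175° before the turn and about 0° after the turn. At the transition state C7 and C3 straddle the carbonyl plane and lean toward O4. Now we read the bonds along the amide. Before the turn C2-N1 is 1.39 Å, at the saddle point 1.46 Å, after the turn 1.39 Å. C2-O4 is 1.21 Å before the turn, 1.20 Å at the saddle point and 1.21 Å after the turn. C2-C5 is 1.52 Å before the turn, 1.51 Å at the saddle and 1.52 Å after the turn. The total of the bond angles around N1 moves from 360° through about 350° at the saddle point to 359°. Next we look at the cycloheptane. A turn about C2-C5 comes with the motion. At the transition state the torsion angle N1-C2-C5-C6 comes to -59°; it is about 45° before the turn and about -155° after the turn. We move across the amide to its other end. The group joined through N1-C3 turns as well. OrbMol v2 approximates ωB97M-V in def2-TZVPD. That leaves the last column on our board. The scale is gas-phase electronic energy, from the starting form. The path takes a climb of 10.3 kcal/mol to the saddle point. The barrier comes from a single initial conformer. The step ends 2.9 kcal/mol above its start. From that end we read a return barrier of 7.4 kcal/mol. Only one of the two ways over the top was followed.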